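`[RhH:1]<-1(<-[P](C)(C)C)(<-[CH2:2]=[CH:4]1COC(c1c(c2c(n(CC=C(C)C)nc2)nc1C)N)=O)(<-[C-]#[O+])<-[C-]#[O+]`

The organic partner is an allyl ester, held side-on by Rh1 through its terminal alkene, C2 and C4. C4 joins the ester oxygen through a methylene group. The acid part is a pyridine ring fused to a pyrazole, and the pyridine ring carries the ester between an amino group and a methyl group. A prenyl group on a pyrazole nitrogen holds a further alkene, which hangs free of the metal in both drawings.

`[RhH:1]<-1(<-[P](C)(C)C)(<-[CH2:2]=[CH:4]1COC(c1c(c2c(n(CC=C(C)C)nc2)nc1C)N)=O)(<-[C-]#[O+])<-[C-]#[O+]>>[Rh:1](<-[C-]#[O+])([C@@H:4](COC(c1c(c2cnn(c2nc1C)CC=C(C)C)N)=O)[CH3:2])(<-[C-]#[O+])<-[P](C)(C)C`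

The step is a hydride shift from rhodium to the end carbon of a bound alkene. In the starting complex Rh1 holds trimethylphosphine and two carbon monoxide ligands. Behind the energies and geometries stands OrbMol v2, which is a neural network potential. By the drawing, C2-H1 forms, and Rh1-H1 and Rh1-C2 break. In the end drawing, C2 is a methyl group and C4 is a stereocentre bonded to Rh1. At the start the alkene lies across the line from Rh1 to H1, so its turn is part of the climb.

The drawing leaves the path itself open. How far has H1 left Rh1 in the transition state, and how far does it still stand from C2? Does C4 hold on to the metal there, and how much has the alkene opened?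

Take the hydrogen first. Rh1-H1 runs from 1.57 Å in the first minimum to 1.62 Å at the saddle point, and Rh1-C2 comes to 2.23 Å at the saddle. C2-H1 runs from 1.59 Å at the saddle to 1.09 Å in the second minimum. Then comes the carbon frame. C4-C2 passes from 1.40 Å through 1.43 Å at the saddle to 1.53 Å, and at the transition state Rh1-C4 stands at 2.13 Å. The angles complete the picture. The angle C4-Rh1-H1 measures 77° in the transition structure, and at the saddle point the angle Rh1-H1-C2 comes to 88°.

OrbMol v2 imitates ωB97M-V/def2-TZVPD; a small network trained at that level on like steps corrected the electronic energies. What does the climb cost? Values are gas-phase electronic energy, counted from the starting minimum. The path crosses a saddle point 17.0 kcal/mol above the start. One starting conformer lies behind the barrier. The second minimum sits 6.6 kcal/mol below the first, and the step carries a barrier that comes to 23.6 kcal/mol for the way back. Forms with the ligands rearranged were not computed. Zero-point energy is missing from the electronic energies, and a hydrogen moves in this step. The earlier and later steps of the cycle were not calculated.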